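In `Clc1ccc([N:6]=[N+:4]=[N-:1])cc1.C=CC(=O)[CH:2]=[CH2:5]>>C=CC(=O)[C@@H:2]1[N:1]=[N:4][N:6](c2ccc(Cl)cc2)[CH2:5]1`, N6 at one end of the three-nitrogen chain carries the para-chlorophenyl ring, N1 at the other end carries no substituent, and N4 stands between them. On the other partner, C2 bears the carbonyl group, which also holds a second vinyl group, while C5 is the unsubstituted methylene end. The bonds N6-C5 and N1-C2 form. C5-C2 drops to a single bond, and so does N6-N4. The product holds a five-membered ring of three nitrogens and two carbons, and the second vinyl group stays untouched on the ketone.

The step drawn here, read from left to right, is a 1,3-dipolar cycloaddition of an azide to an alkene.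

From the structures one would expect the conjugated carbonyl group to lower the empty orbital of the alkene. The forecaster reasoned that the azide must bend and the alkene must pyramidalize. That distortion energy should be only partly repaid by orbital stabilization. The forecaster argued that two pi bonds would become two sigma bonds. It expected a cost from the lost stabilization of the azide and the lost conjugation of one vinyl group. The step should still be exothermic in electronic energy.

In the calculated transition state the reacting atoms form a ring of five atoms, and the shape is s-cis, with the carbonyl oxygen on the same side of its bond to C2 as the double bond C5-C2.

For the energies, what follows is electronic energy at ωB97M-V/def2-TZVP on geometries from B3LYP-D3(BJ)/def2-SVP in the gas phase, with each barrier counted from the separated molecules, wherever nothing else is named. The calculation places the saddle point at a barrier of 14.8 kcal/mol at ωB97M-V/def2-TZVP//B3LYP-D3(BJ)/def2-SVP in the gas phase, in electronic energy, above the separated molecules. The blind forecast of 17.5 kcal/mol for the barrier in electronic energy above the separated molecules at ωB97M-V/def2-TZVP//B3LYP-D3(BJ)/def2-SVP in the gas phase lies 2.7 kcal/mol over the calculated value.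

The first correction brings a barrier of 15.9 kcal/mol at ωB97M-V/def2-TZVP//B3LYP-D3(BJ)/def2-SVP in the gas phase, in electronic energy with zero-point energy, above the separated molecules. Next comes a barrier of 15.5 kcal/mol at ωB97M-V/def2-TZVP//B3LYP-D3(BJ)/def2-SVP in the gas phase, in enthalpy, above the separated molecules. The free energy of activation is the difference in Gibbs free energy between the transition state and the reactants in their standard state. That count opens with a barrier of 27.7 kcal/mol at ωB97M-V/def2-TZVP//B3LYP-D3(BJ)/def2-SVP in the gas phase, in free energy (harmonic, 1 atm), above the separated molecules. The treatment of the low modes brings a barrier of 29.2 kcal/mol at ωB97M-V/def2-TZVP//B3LYP-D3(BJ)/def2-SVP in the gas phase, in free energy (low modes after Grimme, 1 atm), above the separated molecules. A change of standard state leads to a barrier of 25.8 kcal/mol at ωB97M-V/def2-TZVP//B3LYP-D3(BJ)/def2-SVP in the gas phase, in free energy (harmonic, 1 M), above the separated molecules, and with both changes the figure is a barrier of 27.3 kcal/mol at ωB97M-V/def2-TZVP//B3LYP-D3(BJ)/def2-SVP in the gas phase, in free energy (low modes after Grimme, 1 M), above the separated molecules.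

From where is the climb counted? The other zero yields a barrier of 20.4 kcal/mol at ωB97M-V/def2-TZVP//B3LYP-D3(BJ)/def2-SVP in the gas phase, in electronic energy, above the complex of the two partners. On that same zero the last of the free-energy counts stands at a barrier of 22.2 kcal/mol at ωB97M-V/def2-TZVP//B3LYP-D3(BJ)/def2-SVP in the gas phase, in free energy (low modes after Grimme, 1 M), above the complex of the two partners. Counted from the complex of the two partners the barrier in electronic energy at B3LYP-D3(BJ)/def2-SVP in the gas phase is 7.7 kcal/mol higher than counted from the separated molecules. One caution: in a basis of this size each partner borrows the other's basis functions once the two are close, which lowers the complex and the transition state by a few kcal/mol against the separated molecules (basis-set superposition).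

Now the end of the path. The path shows a reaction energy of -25.3 kcal/mol at ωB97M-V/def2-TZVP//B3LYP-D3(BJ)/def2-SVP in the gas phase, in electronic energy, between the minima at the two ends of the path. The geometry level shows a reaction energy of -20.6 kcal/mol at B3LYP-D3(BJ)/def2-SVP in the gas phase, in electronic energy, between the minima at the two ends of the path. The step shows a reaction energy of -30.8 kcal/mol at ωB97M-V/def2-TZVP//B3LYP-D3(BJ)/def2-SVP in the gas phase, in electronic energy, between the separate, relaxed molecules of the two sides. The blind forecast of -28.0 kcal/mol for the reaction energy in electronic energy between the separate, relaxed molecules of the two sides at ωB97M-V/def2-TZVP//B3LYP-D3(BJ)/def2-SVP in the gas phase lies 2.8 kcal/mol over the calculated value.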